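`C=[C:6]([C:4](N)=O)/[CH:5]=[CH:7]/C`

A: The bonds change inside a ring of four atoms: C4, C6, C5 and C7. In the reactant `C=[C:6]([C:4](N)=O)/[CH:5]=[CH:7]/C` the amide carbon C4 sits on C6. In the product `C=[C:6]=[CH:5][CH:7](C)[C:4](N)=O` it sits on C7.

B: Then C4-C7 forms and C4-C6 breaks. What about the two ring bonds in between?

A: As drawn, C6-C5 rises to a double bond and C5-C7 drops to a single bond. C6 becomes the middle carbon of an allene.

B: And the one change between the two members?

A: The group on C7. One member carries a methyl group there, the other an amino group, `C=[C:6]([C:4](N)=O)/[CH:5]=[CH:7]/N`. C7 is the atom that receives the new bond.

B: How high is the barrier in each, and what does the swap do to it?

A: On conventions, barriers are counted from the reactant as the data set optimised it on its own; unless something else is named they are given in electronic energy, in the gas phase, at B3LYP-D3/TZVP. The energies are the RGD1 data set's own, at B3LYP-D3/TZVP; the set assigned each saddle point to its reaction with a trained classifier and reports no path followed from any of them at a DFT level; bond orders and charges are ours, at B3LYP-D3(BJ)/def2-SVP on the data set's geometries. The calculation gives the effect of the swap: from the methyl member to the amino member the barrier in electronic energy at B3LYP-D3/TZVP in the gas phase (above the reactant as the data set optimised it on its own) goes down by 6.0 kcal/mol, from 85.4 kcal/mol to 79.4 kcal/mol.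

B: Where does each step come out in energy?

A: The calculation finds that the reaction energy in electronic energy at B3LYP-D3/TZVP in the gas phase (between the molecules of the two sides, each as the data set optimised it on its own) for the methyl member, 13.5 kcal/mol, is lower than that for the amino member, 17.7 kcal/mol.

B: The group stands on C7. How long is C4-C7 at each saddle point, set against C4-C6?

A: In the calculation, C4-C6 at the transition state of the methyl member, 2.01 Å, is shorter than C4-C7, 2.08 Å. For the other member, C4-C7 at the transition state of the amino member, 2.11 Å, is longer than C4-C6, 2.03 Å.

B: And member against member?

A: By the calculation, the two members are about the same in the C4-C7 distance and the C4-C6 distance, all at the transition state, and the transition state is central in both members.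

B: That leaves the charges on the reacting atoms. What kind are they?

A: For the definitions, the bond orders are of Wiberg's kind, in the IAO basis and the charges are IAO charges, at B3LYP-D3(BJ)/def2-SVP on the data set's geometries. On the substituted carbon the calculation finds that the charge on C7 at the transition state of the amino member, 0.01 e, is more positive than that at the transition state of the methyl member, -0.10 e.

B: And the carbon that gives up the amide group?

A: There the calculation finds that the charge on C6 at the transition state of the methyl member, -0.04 e, is more negative than that at the transition state of the amino member, 0.00 e.

B: Now the migrating carbon itself.

A: For that atom the calculation finds that the charge on C4 at the transition state of the methyl member, 0.38 e, is more positive than that at the transition state of the amino member, 0.34 e.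

B: Does the charge on C4 go along with the barrier in this pair?

A: In this pair the lower barrier in electronic energy at B3LYP-D3/TZVP in the gas phase goes with the less positive charge on C4 at the transition state.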